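The forecaster had the drawing of this step and the list of bonds that change. Every computed number stayed hidden from it. The step on the page is `C[Si](C)(C)Oc1cc[c:5](-[c:3]2[n:7][o:6][c:1](=O)[o:2]2)cc1>>C[Si](C)(C)Oc1cc[c:5]([N:7]=[C:3]=[O:2])cc1.O=[C:1]=[O:6]`. The step drawn here, read from left to right, is a loss of carbon dioxide from a dioxazolone to an isocyanate (the Lossen type).

Start with the left side. A benzene ring carries a trimethylsilyloxy group at one end and, at C5, a five-membered ring at the other. That ring runs from C3 to N7, on to O6, C1 and O2, and back to C3, and C1 also carries a carbonyl oxygen. On the right side, C5 is bonded to N7, the atoms N7, C3 and O2 make up the isocyanate, and C1 has left with O6 and its carbonyl oxygen as carbon dioxide. Three bonds break, C5-C3, N7-O6 and C1-O2, and one forms, C5-N7. Anyone reading the drawing can see that the aryl group changes its partner from C3 to N7 while the ring comes apart.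

The forecaster pictured this aryl shift as one concerted move with no free nitrene along the way. It thought that the silyloxy group would feed electron density into the ring. It reasoned that this should ease the bridging of a partly cationic aryl group between C3 and N7 and should lower the barrier somewhat. The forecaster argued that the bond breaking would still cost real energy before any return arrived. It concluded with a barrier figure from that balance.

For the saddle point, the forecaster expected C1-O2 to be strongly stretched but still present, with the carbon dioxide fragment loosely attached. It expected C5-C3 to lengthen only modestly, since it judged the aryl shift to be the laggard. The forecaster pictured N7-O6 as largely broken and the migration as barely under way, and it concluded that the transition state would be central.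

Now to the calculation. Unless something else is named, an energy here is an electronic energy at ωB97M-V/def2-TZVP on geometries from B3LYP-D3(BJ)/def2-SVP in the gas phase, and a barrier is counted from the reactant at its lowest located minimum. The overall balance of the step comes out as a reaction energy of -35.9 kcal/mol in electronic energy between the separate, relaxed molecules of the two sides at ωB97M-V/def2-TZVP//B3LYP-D3(BJ)/def2-SVP in the gas phase. Next comes the climb to the saddle point. On the geometries optimised at B3LYP-D3(BJ)/def2-SVP, the saddle point's and those of the minima on both sides, the barrier in electronic energy above the reactant at its lowest located minimum in the gas phase comes to 41.3 kcal/mol at B3LYP-D3(BJ)/def2-SVP, 36.9 kcal/mol at B3LYP-D3(BJ)/def2-TZVP, 42.7 kcal/mol at ωB97X-D/6-311+G(d,p), 45.5 kcal/mol at ωB97X-D/def2-TZVP and 44.7 kcal/mol at ωB97M-V/def2-TZVP. The blind forecast of 31.0 kcal/mol for the barrier in electronic energy above the reactant at its lowest located minimum at ωB97M-V/def2-TZVP//B3LYP-D3(BJ)/def2-SVP in the gas phase lies 13.7 kcal/mol under the calculated value.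

On the shape of the path, the path has a single stage. The saddle point has a single imaginary frequency of 455i cm-1. For the motion over the top, N7-O6 makes up 42% of the stretching of the four forming and breaking bonds in the imaginary mode, and C1-O2 makes up 36% of the stretching of the four forming and breaking bonds in the imaginary mode. C5-N7 makes up 22% of the stretching of the four forming and breaking bonds in the imaginary mode, and C5-C3 makes up 0% of the stretching of the four forming and breaking bonds in the imaginary mode.

Take C5-C3, the bond that holds the aryl group on the ring. The path opens with C5-C3 at 1.45 Å at the reactant end of the path and arrives at C5-C3 at 1.52 Å at the transition state. The forecast of 1.62 Å for C5-C3 is 0.10 Å longer than the calculated value and counts as a hit.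

Now C1-O2, which joins the carbonyl carbon to O2. The path opens with C1-O2 at 1.38 Å at the reactant end of the path and arrives at C1-O2 at 1.98 Å at the transition state. Regarding this ring bond, the forecast of 1.80 Å for C1-O2 is 0.18 Å shorter than the calculated value.

The two bonds at nitrogen complete the set. The ring bond to oxygen goes from N7-O6 at 1.41 Å at the reactant end of the path to N7-O6 at 1.97 Å at the transition state. The new bond to the aryl carbon shows C5-N7 at 2.11 Å, against C5-N7 at 1.39 Å at the product end of the path.

Lengths tell only part of what a chemist wants here, so bond orders come in as well. By bond order is meant the Wiberg bond order in the IAO basis, by charge the IAO charge, at B3LYP-D3(BJ)/def2-SVP. The two ring bonds stand at an N7-O6 bond order of 0.33 at the transition state and a C1-O2 bond order of 0.28. The two bonds to the aryl carbon stand at a C5-C3 bond order of 0.86 and a C5-N7 bond order of 0.21.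

How far has each bond come? N7-O6 has made 67% of its change in bond order, and C1-O2 has made 71% of its change in bond order. C5-C3 has made 20% of its change in bond order, and C5-N7 has made 18% of its change in bond order. The four forming and breaking bonds have made 44% of their change in bond order on average. The blind forecast that the transition state would be central holds: the saddle point is central.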